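Two things can be read directly off the drawing: the groups on the ylide and the bonds that must form. The reaction as labelled is `C/[N+:2]([CH2-:7])=[CH:3]\[C:6](C)=O.COC[C:5]#[CH:1]>>COC[C:5]1=[CH:1][C@@H:3]([C:6](C)=O)[N:2](C)[CH2:7]1`, in which the ylide `[CH2-:7]/[N+:2](C)=[CH:3]/[C:6](C)=O` meets the alkyne `[CH:1]#[C:5]COC`, with a methoxymethyl group on C5 and a hydrogen on C1. N2 carries a methyl group and stands between C3 and C7. Two bonds form, C3-C1 and C7-C5. The second member, `C=C/[CH:3]=[N+:2](/[CH2-:7])C`, has a vinyl group in place of the acetyl group on C3, and it meets the same alkyne. The varied group sits directly on an atom that gains a bond.

The forecaster reasoned that the ease of reaction would depend on the height of the ylide's filled frontier orbital and on the conjugation given up as C3 bends. An acetyl group on C3 would pull the ylide's electrons onto the carbonyl oxygen. The forecaster argued that this would stabilize the starting ylide and lower its filled orbital, and that more distortion would be needed at C3. A vinyl group should extend the pi system only as a neutral group and should raise the filled orbital. The forecaster concluded that the vinyl member should have the lower barrier, and it guessed a definite gap between the two.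

What follows is electronic energy at ωB97M-V/def2-TZVP on geometries from B3LYP-D3(BJ)/def2-SVP in the gas phase, with each barrier counted from the separated molecules, wherever nothing else is named. The blind forecast that the vinyl member would have the lower barrier holds: the barrier in electronic energy above the separated molecules at ωB97M-V/def2-TZVP//B3LYP-D3(BJ)/def2-SVP in the gas phase for the vinyl member, -1.5 kcal/mol, is lower than that for the acetyl member, 3.5 kcal/mol. In the calculation, the barrier in electronic energy above the separated molecules at ωB97M-V/def2-TZVP//B3LYP-D3(BJ)/def2-SVP in the gas phase of the acetyl member lies 5.0 kcal/mol above that of the vinyl member. On the separation between the two members, the blind forecast of 2.5 kcal/mol for the gap by which the vinyl member would lie below the other, both barriers taken in electronic energy above the separated molecules at ωB97M-V/def2-TZVP//B3LYP-D3(BJ)/def2-SVP in the gas phase, came out 2.5 kcal/mol too small.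

The saddle points of the two members come next. The group sits on C3. The next bond to ask about is C3-C1. The charges are IAO charges and the bond orders are of Wiberg's kind, in the IAO basis, at B3LYP-D3(BJ)/def2-SVP. The two members are about the same in the C3-C1 distance, the charge on C1 and the charge on C5, all at the transition state. At the other end of the ylide lies C7-C5, where C7-C5 at the transition state of the acetyl member, 2.33 Å, is shorter than that bond at the transition state of the vinyl member, 2.43 Å. Taking each member by itself, C7-C5 and C3-C1 are about equally far along at the transition state of the vinyl member, and at the transition state of the acetyl member, C7-C5 and C3-C1 are about equally far along. Along the path, the transition state is early in both members.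

For the carbon bearing the varied group, the charge on C3 at the transition state of the acetyl member, -0.17 e, is more negative than that at the transition state of the vinyl member, -0.11 e. For C7, the charge on C7 at the transition state of the acetyl member, -0.22 e, is more positive than that at the transition state of the vinyl member, -0.28 e.

The step ends in the rings `COCC1=C[C@@H](C(C)=O)N(C)C1` and `C=C[C@H]1C=C(COC)CN1C`. The reaction energy in electronic energy between the separate, relaxed molecules of the two sides at ωB97M-V/def2-TZVP//B3LYP-D3(BJ)/def2-SVP in the gas phase for the acetyl member, -76.4 kcal/mol, is higher than that for the vinyl member, -84.4 kcal/mol.

And the C7-C5 distance at the transition state, beside the barrier?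

In this pair the lower barrier in electronic energy above the separated molecules at ωB97M-V/def2-TZVP//B3LYP-D3(BJ)/def2-SVP in the gas phase goes with the longer C7-C5 distance at the transition state.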